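`C[C:6](=[O:1])[SiH2:9]c1ccccc1F`

In the reactant, C6 carries a methyl group, a doubly bonded oxygen O1 and the silicon Si9. Si9 bears two hydrogens and a phenyl ring with fluorine on the ring carbon next to the point of attachment. The step as drawn is `C[C:6](=[O:1])[SiH2:9]c1ccccc1F>>C[C:6][O:1][SiH2:9]c1ccccc1F`. The step drawn here, read from left to right, is a 1,2-shift of silicon from carbon to oxygen in an acylsilane. The Si9-C6 bond breaks, the Si9-O1 bond forms, and C6-O1 drops to a single bond. In the product, O1 links C6 and Si9, and C6 has only the methyl group and O1 as neighbours.

The forecaster pictured this product as a singlet siloxycarbene. It weighed the silicon-oxygen bond gained against the silicon-carbon bond lost and the cost of giving up the carbonyl double bond. The forecaster reasoned that a lone pair on O1 should donate into the empty orbital at C6. It concluded that this help would leave the loss of the carbonyl pi bond only partly repaid, and that the product would lie above the acylsilane.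

For the saddle point, the forecaster pictured a three-membered arrangement with silicon bridging C6 and O1. It reasoned that large, polarizable silicon would suit such a bridge. The fluorinated ring was expected to make silicon a bit more electrophilic and to ease attack by oxygen. The forecaster expected the barrier to stand above the energy of the reaction.

The level is ωB97M-V/def2-TZVP//B3LYP-D3(BJ)/def2-SVP in the gas phase and the energies are given in electronic energy, unless something else is named; a barrier is counted from the reactant at its lowest located minimum. For this saddle point, the calculation yields a barrier in electronic energy above the reactant at its lowest located minimum at ωB97M-V/def2-TZVP//B3LYP-D3(BJ)/def2-SVP in the gas phase that comes to 30.3 kcal/mol. The blind forecast of 31.0 kcal/mol for the barrier in electronic energy above the reactant at its lowest located minimum at ωB97M-V/def2-TZVP//B3LYP-D3(BJ)/def2-SVP in the gas phase lies 0.7 kcal/mol over the calculated value and counts as a hit.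

The same structures can be assessed with other functionals and basis sets. With the saddle point and the minima on both sides kept as optimised at B3LYP-D3(BJ)/def2-SVP, the barrier in electronic energy above the reactant at its lowest located minimum in the gas phase comes to 37.7 kcal/mol at B3LYP-D3(BJ)/def2-SVP, 34.2 kcal/mol at B3LYP-D3(BJ)/def2-TZVP, 33.1 kcal/mol at M06-2X/6-31G(d), 37.7 kcal/mol at ωB97X-D/def2-SVP and 30.3 kcal/mol at ωB97M-V/def2-TZVP. With the functional kept and the basis set changed, in electronic energy in the gas phase, the change from B3LYP-D3(BJ)/def2-SVP to B3LYP-D3(BJ)/def2-TZVP//B3LYP-D3(BJ)/def2-SVP lowers the barrier, counted from the reactant at its lowest located minimum, by 3.5 kcal/mol. With functional and basis set both changed, in electronic energy in the gas phase, the change from B3LYP-D3(BJ)/def2-SVP to M06-2X/6-31G(d)//B3LYP-D3(BJ)/def2-SVP lowers the barrier, counted from the reactant at its lowest located minimum, by 4.6 kcal/mol. With the functional changed and the basis set kept, in electronic energy in the gas phase, the change from B3LYP-D3(BJ)/def2-SVP to ωB97X-D/def2-SVP//B3LYP-D3(BJ)/def2-SVP moves the barrier, counted from the reactant at its lowest located minimum, by 0.0 kcal/mol, which counts as about the same.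

The path ends with a reaction energy of 27.1 kcal/mol in electronic energy between the minima at the two ends of the path at ωB97M-V/def2-TZVP//B3LYP-D3(BJ)/def2-SVP in the gas phase. The same minima show a reaction energy of 33.9 kcal/mol in electronic energy between the minima at the two ends of the path at B3LYP-D3(BJ)/def2-SVP in the gas phase. The step has a reaction energy of 27.8 kcal/mol in electronic energy between the separate, relaxed molecules of the two sides at ωB97M-V/def2-TZVP//B3LYP-D3(BJ)/def2-SVP in the gas phase. The blind forecast of 19.0 kcal/mol for the reaction energy in electronic energy between the separate, relaxed molecules of the two sides at ωB97M-V/def2-TZVP//B3LYP-D3(BJ)/def2-SVP in the gas phase lies 8.8 kcal/mol under the calculated value.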